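Which bonds does this step make and lose, and what reaction energy goes with it? In `C[Si](C)(C)C[N+:8]([CH-:4][CH:3]=[CH2:9])=[CH2:5]>>C[Si](C)(C)C[N:8]1[CH:4]=[CH:3][CH2:9][CH2:5]1`, each reacting atom is a terminal methylene carbon: C5 is double-bonded to the positively charged nitrogen N8, and C9 is double-bonded to C3 as the end of the vinyl group. The step drawn here, read from left to right, is a 1,5-electrocyclisation of a C-vinyl azomethine ylide.

The reactant `[CH2:9]=[CH:3][CH-:4][N+:8](=[CH2:5])C[Si](C)(C)C` is an open-chain ylide, with the formal plus charge on N8 and the formal minus charge on C4. Neither C5 nor C9 bears anything beyond its two hydrogens and its bonds within the chain. The one substituent of the chain is the trimethylsilylmethyl group on N8, the atom next to C5. The product `C[Si](C)(C)C[N:8]1[CH:4]=[CH:3][CH2:9][CH2:5]1` is a neutral five-membered ring with one nitrogen. New on the product side is the single bond C5-C9, which closes the ring, and no bond breaks outright. Two double bonds are gone: N8-C5 drops to a single bond, and C3-C9 drops to a single bond. C4-C3 rises to a double bond, the one double bond of the product. Both formal charges are gone on the product side, and C5 and C9 stand as adjacent methylene carbons of the ring.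

A single level serves throughout, B3LYP-D3(BJ)/def2-SVP in the gas phase, for geometries and harmonic frequencies too; throughout this class one molecule becomes another; for both reaction energies the reactant side's energy is taken off the product side's: a difference between the reactant and the product, each at its lowest located minimum; each species counts as an ideal gas at 1 atm, 298.15 K. In electronic energy the reaction energy is -33.0 kcal/mol, in free energy -31.1 kcal/mol: this step's correction comes to +1.9 kcal/mol. The number of molecules stays the same, so translation and nearly all rotation carry over: the entropy term alone comes to +0.9 kcal/mol; zero-point energy and thermal enthalpy make up the other +1.0 kcal/mol of the correction. Class aside, over 14,077 computed steps in which one molecule becomes another, none larger than 26 non-hydrogen atoms, the median of the corrections is 0.0 kcal/mol and four in five fall between -1.7 kcal/mol and +2.8 kcal/mol; where no class is known, nothing is added to the electronic reaction energy; keep a margin of 2.8 kcal/mol. The 124 steps counted for this class have their median correction at +2.7 kcal/mol, and four in five of the corrections lie between +2.1 kcal/mol and +3.2 kcal/mol; the step told here stands under that range. The class's rule gives a further step's reaction energy in free energy as its electronic reaction energy plus 2.7 kcal/mol, give or take 0.6 kcal/mol, as far as that range reaches from the median; the two margins come from how far the corrections scatter; the error of the level itself is in neither. This step by the coarser rule: -33.0 kcal/mol unchanged, against -31.1 kcal/mol from the calculation, a gap of 1.9 kcal/mol, inside that rule's margin of 2.8 kcal/mol. With the class's median instead, -33.0 kcal/mol plus 2.7 kcal/mol makes -30.3 kcal/mol, 0.8 kcal/mol away from the computed -31.1 kcal/mol, outside the class's margin of 0.6 kcal/mol; on this step the class's rule is the closer of the two.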